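Notes to self, reading the groups at the reacting atoms straight off the drawing: `[N-:1]=[N+:2]=[O:7].CC(=O)N(C)[CH:9]=[CH2:3]>>CC(=O)N(C)[C@H:9]1[O:7][N:2]=[N:1][CH2:3]1`. As drawn, from left to right, this step is a 1,3-dipolar cycloaddition of nitrous oxide to an alkene.

On the left stand two molecules. The alkene carries a nitrogen on C9, and that nitrogen bears a methyl group and an acetyl group. C9 has one hydrogen besides, and C3 is a methylene end with two hydrogens. The other molecule is a chain of three atoms, N1, N2 and O7, with a formal minus charge on N1 and a formal plus charge on N2; N1 and O7 are its two ends, each joined to N2 by a double bond as drawn. On the right stands one molecule, a five-membered ring running C9, O7, N2, N1, C3 and back to C9. Two bonds are new there: O7-C9 and N1-C3. As drawn, every pair of atoms bonded on the left is still bonded on the right. O7-N2 drops to a single bond, and C9-C3 drops to a single bond. The formal charges on N1 and N2 are absent from the product. C9 there has four different partners, namely O7, C3, a hydrogen and the nitrogen with its methyl and acetyl groups, and it is drawn with a set configuration.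

Reaction energies are differences between the separate, relaxed molecules of the two sides; electronic energies in the gas phase are used throughout; both levels are run on one set of geometries, from B3LYP-D3(BJ)/def2-SVP. The reaction energy of this step is -5.3 kcal/mol at B3LYP-D3(BJ)/def2-SVP, -10.4 kcal/mol at ωB97M-V/def2-TZVP; the shift is -5.1 kcal/mol. For this class (284 counted steps), the same change of level shifts the reaction energy by -4.8 kcal/mol in the median, by -6.0 kcal/mol to -3.9 kcal/mol in eight of ten; this step is among those counted and lies inside that span. For a further step of this class, the estimate of the reaction energy at ωB97M-V/def2-TZVP is the value at B3LYP-D3(BJ)/def2-SVP less 4.8 kcal/mol; 1.2 kcal/mol is the margin (how far that span reaches from its median); the margin is on the shift between the two levels alone, not on how accurate either level is. Applied to this step, the rule turns -5.3 kcal/mol into -10.1 kcal/mol (less 4.8 kcal/mol), where ωB97M-V/def2-TZVP gives -10.4 kcal/mol, a gap of 0.3 kcal/mol, inside the margin; without the median shift the two values lie 5.1 kcal/mol apart.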